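Let us start with what the board shows. The sulfine `CC(C)/[CH:4]=[S+:2]/[O-:9]` has an isopropyl group on C4, and C4 is doubly bonded to S2, which carries the positive charge and is joined to O9, which carries the negative one. The alkene `C/[CH:5]=[CH:8]/C(F)(F)F` has a methyl group on C5 and a trifluoromethyl group on C8. C4 and O9 are the two ends that must reach the alkene carbons, and the ring that closes holds C4, S2, O9, C5 and C8: five atoms. C4-S2 drops to a single bond, and C5-C8 drops to a single bond.

The alkene can be turned two ways. In one, C4-C5 and O9-C8 form, which puts the methyl-bearing carbon at carbon. In the other, C4-C8 and O9-C5 form, which puts it at oxygen. Each way goes by two names, exo and endo, and we have four paths: the exo path at carbon gives `CC(C)[C@@H]1SO[C@H](C(F)(F)F)[C@H]1C`, the endo path at oxygen `CC(C)[C@H]1SO[C@@H](C)[C@@H]1C(F)(F)F`, the exo path at oxygen `CC(C)[C@H]1SO[C@H](C)[C@H]1C(F)(F)F` and the endo path at carbon `CC(C)[C@H]1SO[C@H](C(F)(F)F)[C@H]1C`.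

With only these drawings in hand, what would one expect? The forecaster reasoned that the trifluoromethyl group would drain the double bond and make C5 the electrophilic carbon. The forecaster reasoned that C4 would be the nucleophilic end of the sulfine, which is probably a mistake, since that end is usually taken to be the oxygen. The forecaster expected that C4 would pair with C5 and that O9 would go to C8. The forecaster argued that the isopropyl group on C4 would then sit beside the small methyl group. Both paths at carbon should therefore have barriers below both paths at oxygen. The forecaster reasoned that no conjugating group on the alkene would help the endo approach. Within each pair the exo approach should lie slightly below the endo approach.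

Energies are given in electronic energy at ωB97M-V/def2-TZVP//B3LYP-D3(BJ)/def2-SVP in the gas phase, unless something else is named, and a barrier is counted from the separated molecules. On the sequence of the four barriers, the blind forecast that the barriers would rise in the order the exo methyl-bearing carbon at carbon path, the endo methyl-bearing carbon at carbon path, the exo methyl-bearing carbon at oxygen path and the endo methyl-bearing carbon at oxygen path does not hold: in rising order of the barrier in electronic energy above the separated molecules at ωB97M-V/def2-TZVP//B3LYP-D3(BJ)/def2-SVP in the gas phase: the endo methyl-bearing carbon at oxygen path, 17.6 kcal/mol, and the exo methyl-bearing carbon at oxygen path, 17.9 kcal/mol, about the same; the endo methyl-bearing carbon at carbon path, 21.7 kcal/mol, and the exo methyl-bearing carbon at carbon path, 22.4 kcal/mol, about the same.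

Look closely at the pair at oxygen. The barrier in electronic energy above the separated molecules at ωB97M-V/def2-TZVP//B3LYP-D3(BJ)/def2-SVP in the gas phase of the exo methyl-bearing carbon at oxygen path and that of the endo methyl-bearing carbon at oxygen path lie 0.3 kcal/mol apart, which counts as about the same, and the endo methyl-bearing carbon at oxygen path and the exo methyl-bearing carbon at oxygen path lie too close to name a winner. Across the fork, the barrier in electronic energy above the separated molecules at ωB97M-V/def2-TZVP//B3LYP-D3(BJ)/def2-SVP in the gas phase of the endo methyl-bearing carbon at oxygen path lies 4.8 kcal/mol below that of the exo methyl-bearing carbon at carbon path. The barrier in electronic energy above the separated molecules at ωB97M-V/def2-TZVP//B3LYP-D3(BJ)/def2-SVP in the gas phase of the endo methyl-bearing carbon at oxygen path lies 4.1 kcal/mol below that of the endo methyl-bearing carbon at carbon path.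

Now we walk up to the saddle points, with one convention on the board: by bond order is meant the Wiberg bond order in the IAO basis, at B3LYP-D3(BJ)/def2-SVP. Take the exo path at carbon: C4-C5 has covered 39% of the way to its product bond order at the transition state of the exo methyl-bearing carbon at carbon path, and O9-C8 has covered 33% of the way to its product bond order. On the endo path at oxygen, C4-C8 has covered 36% of the way to its product bond order at the transition state of the endo methyl-bearing carbon at oxygen path, and O9-C5 has covered 34% of the way to its product bond order. C4-C8 and O9-C5 are about equally far along at the transition state of the endo methyl-bearing carbon at oxygen path. Its exo partner reads this way: C4-C8 has covered 37% of the way to its product bond order at the transition state of the exo methyl-bearing carbon at oxygen path, and O9-C5 has covered 37% of the way to its product bond order. O9-C5 and C4-C8 are about equally far along at the transition state of the exo methyl-bearing carbon at oxygen path. The endo path at carbon remains: C4-C5 has covered 41% of the way to its product bond order at the transition state of the endo methyl-bearing carbon at carbon path, and O9-C8 has covered 35% of the way to its product bond order.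

How evenly do the two new bonds share the work on each path? In rising order of the synchronicity at the transition state: the endo methyl-bearing carbon at carbon path, 0.91, and the exo methyl-bearing carbon at carbon path, 0.91, about the same; the endo methyl-bearing carbon at oxygen path, 0.98, and the exo methyl-bearing carbon at oxygen path, 0.99, about the same. As for where these saddle points stand along the way, the transition state is early in all four paths.

Beyond the saddle points lie the four rings we drew. In rising order of the reaction energy in electronic energy between the separate, relaxed molecules of the two sides at ωB97M-V/def2-TZVP//B3LYP-D3(BJ)/def2-SVP in the gas phase: the endo methyl-bearing carbon at oxygen path, -39.1 kcal/mol; the exo methyl-bearing carbon at carbon path, -35.2 kcal/mol; the endo methyl-bearing carbon at carbon path, -33.4 kcal/mol; the exo methyl-bearing carbon at oxygen path, -32.3 kcal/mol. Does the reaction energy go along with the barrier here?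

Among the four paths, in two of the four pairs that differ in both, the lower barrier in electronic energy above the separated molecules at ωB97M-V/def2-TZVP//B3LYP-D3(BJ)/def2-SVP in the gas phase goes with the lower reaction energy between the separate, relaxed molecules of the two sides, in the other two with the higher: the two do not go one way together. The calculated paths are named endo and exo by the alkene's methyl group. The more usual naming goes by its trifluoromethyl group, and swaps the two words. So wherever the forecast reasons from that group, its exo is the path called endo in the results, and its endo the path called exo, and the verdicts on it should be read with that swap.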